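In `[CH:8]#[N+:5][CH2-:2].CCN(C)[C:6]#[N:3]>>CCN(C)[C:6]1=[N:3][CH2:2][N:5]=[CH:8]1`, the reacting carbon C8 bears one hydrogen and is triple-bonded to N5, C2 is a methylene end on N5, and C6 carries an ethyl(methyl)amino group beside its triple bond to N3. As drawn, from left to right, this step is a 1,3-dipolar cycloaddition of a nitrile ylide to a cyano group. The ylide `[CH:8]#[N+:5][CH2-:2]` has a formal positive charge on N5 and a formal negative charge on C2, and its two ends, C8 and C2, are the atoms that react. In the neutral molecule `CCN(C)[C:6]#[N:3]`, C6 and N3 are the reacting atoms, and N3 is terminal, with no substituent. Two bonds form: C8-C6 links the two carbons that bear the hydrogen and the amino group, and C2-N3 links the methylene carbon to the cyano nitrogen. The product `CCN(C)[C:6]1=[N:3][CH2:2][N:5]=[CH:8]1` is a neutral five-membered ring of C6, N3, C2, N5 and C8, in which C6-N3 is a double bond, N5 and C8 share a double bond, and C2 is a methylene group between two nitrogens. Counted from the separated molecules: electronic energies, gas phase, geometries from B3LYP-D3(BJ)/def2-SVP throughout. The barrier of this step: 11.6 kcal/mol at B3LYP/def2-SVP; 6.4 kcal/mol at B3LYP-D3(BJ)/def2-SVP; the move, -5.2 kcal/mol. In its class 34 steps are computed alike, median move -6.2 kcal/mol; between -8.2 kcal/mol and -5.1 kcal/mol fall eight of ten moves: this step lies inside that span. For a next step computed alike expect the barrier at B3LYP-D3(BJ)/def2-SVP within 2.0 kcal/mol of its barrier at B3LYP/def2-SVP plus the class's median: eight of ten or more of the counted steps lay inside. With nothing added this step's barriers at B3LYP/def2-SVP and at B3LYP-D3(BJ)/def2-SVP lie 5.2 kcal/mol apart; the sum with the median, 5.4 kcal/mol, is 1.0 kcal/mol off, within the allowance. This step belongs to the 34 steps counted.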